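Bonds to make and break in `O=[c:3]1[o:5][n:6][c:8](-[c:4]2cccc(-c3cc(F)cc(F)c3)c2)[o:9]1>>O=[C:3]=[O:5].Fc1cc(F)cc(-c2ccc[c:4]([N:6]=[C:8]=[O:9])c2)c1`: C4-N6 has to form, and C4-C8, N6-O5 and C3-O9 have to break. As drawn, from left to right, this step is a loss of carbon dioxide from a dioxazolone to an isocyanate (the Lossen type).

The reactant, `O=[c:3]1[o:5][n:6][c:8](-[c:4]2cccc(-c3cc(F)cc(F)c3)c2)[o:9]1`, is a neutral five-membered ring. Keep its atoms straight: C3, O5, N6, C8, O9, in that order around the ring. C3 is the carbonyl carbon; it carries an exocyclic oxygen with no label and stands between the ring oxygens O5 and O9. O5 is bonded to N6, N6 and C8 share the ring's carbon-nitrogen double bond, and C8 is bonded to O9, which completes the ring. C8 is also the ring carbon with the substituent, an aryl group joined through C4. That inner benzene ring carries, meta to C4, an outer benzene ring with two fluorines, each meta to the link between the two rings. None of the reacting atoms bears a hydrogen, and the drawing shows no formal charge.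

The aryl group has to shift from C8 to N6: C4-C8 breaks and C4-N6 is the new bond. N6-O5 and C3-O9 are both ring bonds, and losing them opens the ring in two places and leaves two fragments. The fragment with C3 and O5 departs as carbon dioxide, `O=[C:3]=[O:5]`: O5-C3 rises to a double bond, and C3 now bears two double-bonded oxygens, O5 and the unlabelled one. The fragment with N6, C8 and O9 ends up on the aryl group in the isocyanate `[O:9]=[C:8]=[N:6][c:4]1cccc(-c2cc(F)cc(F)c2)c1`: C8-O9 rises to a double bond, C8 now bears double bonds to N6 and O9, and N6 bears C4.

Geometries from B3LYP-D3(BJ)/def2-SVP; on them electronic energies in the gas phase, barriers from the reactant at its lowest located minimum. 42.6 kcal/mol at B3LYP/def2-SVP, 42.3 kcal/mol at B3LYP-D3(BJ)/def2-SVP: this step's barrier moves by -0.3 kcal/mol between the two. Of its class 213 steps are computed alike: for them that move has a median of -0.3 kcal/mol, and eight of ten lie between -0.6 kcal/mol and -0.2 kcal/mol: this step lies inside that span. The class's median move, -0.3 kcal/mol, is small: what counts on a next step of this class computed alike is the allowance: the barrier at B3LYP/def2-SVP with the median added came within 0.3 kcal/mol of the barrier at B3LYP-D3(BJ)/def2-SVP in eight of ten or more of these steps. For this step too the sum came within the allowance: 42.3 kcal/mol, 0.0 kcal/mol from its barrier at B3LYP-D3(BJ)/def2-SVP; with nothing added the two barriers lie 0.3 kcal/mol apart; this step is one of the 213 steps counted.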